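I start with the bonds in `[CH:5]#[N+:8][CH2-:6].CC(C)(C)[C:4]#[CH:3]>>CC(C)(C)[C:4]1=[CH:3][CH:5]=[N:8][CH2:6]1`. C5-C3 forms. C6-C4 forms. No bond breaks as drawn: C3-C4 and C5-N8 each stand triple on the left and double on the right. I read the right side now. C4, C3, C5, N8 and C6 make a ring of five atoms, and the tert-butyl group stands on C4. So the methylene carbon C6 goes to the carbon with the tert-butyl group, and C5 goes to the terminal carbon C3.

The step drawn here, read from left to right, is a 1,3-dipolar cycloaddition of a nitrile ylide to an alkyne.

I need structures for this step. The saddle point and the minima on both sides were optimised at B3LYP-D3(BJ)/def2-SVP, and every other level I use is a single point on those structures. Three questions are open for me. How high is the barrier at the level of the geometry? What does each single point give on the same structures? How far does each one stand from the first?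

The setting, unless another is named: electronic energy, B3LYP-D3(BJ)/def2-SVP, the gas phase, with a barrier measured from the separated molecules. In the calculation, level after level on the same structures (the saddle point and the minima on both sides, from B3LYP-D3(BJ)/def2-SVP), the barrier in electronic energy above the separated molecules in the gas phase reads 8.9 kcal/mol at B3LYP-D3(BJ)/def2-SVP, 7.3 kcal/mol at B3LYP-D3(BJ)/6-31G(d), 9.3 kcal/mol at M06-2X/6-31G(d), 9.1 kcal/mol at PBE0-D3(BJ)/def2-TZVP, 11.4 kcal/mol at ωB97M-V/def2-TZVP and 12.5 kcal/mol at ωB97X-D/def2-TZVP.

That settles my first two questions for the barrier. Now I turn to the other end of the step. Where does the product side land? The level of the geometry has a reaction energy of -92.1 kcal/mol between the separate, relaxed molecules of the two sides, in electronic energy at B3LYP-D3(BJ)/def2-SVP in the gas phase. The first three single points give a reaction energy of -96.0 kcal/mol between the separate, relaxed molecules of the two sides, in electronic energy at B3LYP-D3(BJ)/6-31G(d)//B3LYP-D3(BJ)/def2-SVP in the gas phase, a reaction energy of -98.9 kcal/mol between the separate, relaxed molecules of the two sides, in electronic energy at M06-2X/6-31G(d)//B3LYP-D3(BJ)/def2-SVP in the gas phase and a reaction energy of -98.6 kcal/mol between the separate, relaxed molecules of the two sides, in electronic energy at PBE0-D3(BJ)/def2-TZVP//B3LYP-D3(BJ)/def2-SVP in the gas phase. The remaining two give a reaction energy of -94.8 kcal/mol between the separate, relaxed molecules of the two sides, in electronic energy at ωB97M-V/def2-TZVP//B3LYP-D3(BJ)/def2-SVP in the gas phase and a reaction energy of -94.8 kcal/mol between the separate, relaxed molecules of the two sides, in electronic energy at ωB97X-D/def2-TZVP//B3LYP-D3(BJ)/def2-SVP in the gas phase.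

I go back to the barrier for the third question, and I keep the same order of levels. For the first single point, in electronic energy in the gas phase, the change from B3LYP-D3(BJ)/def2-SVP to B3LYP-D3(BJ)/6-31G(d)//B3LYP-D3(BJ)/def2-SVP lowers the barrier, counted from the separated molecules, by 1.6 kcal/mol. For the second, in electronic energy in the gas phase, the change from B3LYP-D3(BJ)/def2-SVP to M06-2X/6-31G(d)//B3LYP-D3(BJ)/def2-SVP moves the barrier, counted from the separated molecules, by 0.4 kcal/mol: the two values count as about the same. For the third, in electronic energy in the gas phase, the change from B3LYP-D3(BJ)/def2-SVP to PBE0-D3(BJ)/def2-TZVP//B3LYP-D3(BJ)/def2-SVP moves the barrier, counted from the separated molecules, by 0.2 kcal/mol: the two values count as about the same. For the fourth, in electronic energy in the gas phase, the change from B3LYP-D3(BJ)/def2-SVP to ωB97M-V/def2-TZVP//B3LYP-D3(BJ)/def2-SVP raises the barrier, counted from the separated molecules, by 2.5 kcal/mol. For the fifth, in electronic energy in the gas phase, the change from B3LYP-D3(BJ)/def2-SVP to ωB97X-D/def2-TZVP//B3LYP-D3(BJ)/def2-SVP raises the barrier, counted from the separated molecules, by 3.6 kcal/mol.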